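Read from the left of `O=[C:7]=[CH:8]C(F)(F)F.CC(C)[C:6](C)=[C:4]=O>>CC(C)[C@:6]1(C)[C:7](=O)[C@@H:8](C(F)(F)F)[C:4]1=O`, a trifluoromethyl group and one hydrogen stand on C8, and a methyl and an isopropyl group stand on C6. Each of these two carbons is double-bonded to a carbon that carries an oxygen: C7 in the one molecule and C4 in the other. As drawn, from left to right, this step is a [2+2] cycloaddition of two ketenes to a cyclobutane-1,3-dione.

The ketene `O=[C:7]=[CH:8]C(F)(F)F` has C8 as its substituted end and C7 as its central carbon; the ketene `C[C:6](=[C:4]=O)C(C)C` has C6 as its substituted end and C4 as its central carbon. The right side holds one molecule, `CC(C)[C@:6]1(C)[C:7](=O)[C@@H:8](C(F)(F)F)[C:4]1=O`, with a ring of four carbons. Two new bonds close that ring: C8-C4 forms between the substituted end of one ketene and the central carbon of the other, and C7-C6 forms with those roles exchanged. C8-C7 drops to a single bond, and C6-C4 drops to a single bond. Each reactant brings its two ketene carbons into the ring, whose sequence reads C6, C7, C8, C4. The drawing of the product specifies a configuration at C6 and at C8, two centres that carry none on the left.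

Energies, geometries and harmonic frequencies alike come from B3LYP-D3(BJ)/def2-SVP, gas phase; for both reaction energies the reactant side's energy is taken off the product side's: a difference between the separate, relaxed molecules of the two sides; in this class two molecules become one; each species counts as an ideal gas at 1 atm, 298.15 K. This step has an electronic reaction energy of -30.7 kcal/mol; in free energy it stands at -13.2 kcal/mol: a correction of +17.5 kcal/mol. +15.0 kcal/mol is the entropy term by itself: two freely moving molecules have become one, which trades translation and rotation for vibration; the remaining +2.5 kcal/mol of the correction comes from zero-point energy and thermal enthalpy. Across all classes, over 22,021 computed steps in which two molecules become one (none larger than 28 non-hydrogen atoms), the median of the corrections is +18.1 kcal/mol and four in five fall between +16.1 kcal/mol and +19.7 kcal/mol; so a step of no known class is estimated by its electronic reaction energy plus 18.1 kcal/mol, with 2.0 kcal/mol as the margin. That margin comes from the classes counted, most of them cycloadditions, and does not hold for every class: many steps that join two molecules add only about 15 kcal/mol. Counting this class alone, 52 steps give a median correction of +16.6 kcal/mol, four in five between +15.8 kcal/mol and +17.3 kcal/mol; this step's own correction lies over that range. The reaction energy in free energy of a further step of this class is estimated by its electronic reaction energy plus 16.6 kcal/mol, the margin being 0.8 kcal/mol, as far as that range reaches from the median; such a margin covers the correction alone and says nothing of how accurate either reaction energy is. On this step, by the count of molecules alone, -30.7 kcal/mol plus 18.1 kcal/mol gives -12.6 kcal/mol, 0.6 kcal/mol from the computed -13.2 kcal/mol: inside the count's margin of 2.0 kcal/mol. With the class known, -30.7 kcal/mol plus 16.6 kcal/mol comes to -14.1 kcal/mol, which leaves 0.9 kcal/mol to the computed -13.2 kcal/mol, outside the class's margin of 0.8 kcal/mol; of the two the rule by the count of molecules lands nearer.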